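`CC/[N+:2]([O-:6])=[CH:4]/c1ccccc1.C[C:8]#[CH:5]`

Start with what sits around the reacting atoms. In the nitrone, N2 carries an ethyl group and O6, with a formal positive charge on N2 and a formal negative charge on O6. C4, double-bonded to N2, carries a phenyl ring and a hydrogen. In the alkyne, C8 carries a methyl group and C5, at the other end of the triple bond, carries a hydrogen. Written out, partners and product are `CC/[N+:2]([O-:6])=[CH:4]/c1ccccc1.C[C:8]#[CH:5]>>CC[N:2]1[O:6][CH:5]=[C:8](C)[C@@H:4]1c1ccccc1`.

As drawn, from left to right, this step is a 1,3-dipolar cycloaddition of a nitrone to an alkyne.

C4-C8 and O6-C5 are the two new bonds, C4-N2 drops to a single bond, and C5-C8 drops from a triple to a double bond. The new ring holds five atoms: N2, O6, C5, C8 and C4. How high is the barrier on the way there? How much does the quoted figure change with the kind of energy, the method and the surrounding medium? And where does the step end?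

The setting, unless another is named: electronic energy, ωB97M-V/def2-TZVP//B3LYP-D3(BJ)/def2-SVP, the gas phase, with a barrier measured from the separated molecules. The calculation puts this saddle point at a barrier of 19.3 kcal/mol at ωB97M-V/def2-TZVP//B3LYP-D3(BJ)/def2-SVP in the gas phase, in electronic energy, above the separated molecules.

Now go through the kinds of energy in turn. Bringing in zero-point energy gives a barrier of 20.4 kcal/mol at ωB97M-V/def2-TZVP//B3LYP-D3(BJ)/def2-SVP in the gas phase, in electronic energy with zero-point energy, above the separated molecules. Enthalpy comes next, with a barrier of 19.8 kcal/mol at ωB97M-V/def2-TZVP//B3LYP-D3(BJ)/def2-SVP in the gas phase, in enthalpy, above the separated molecules. Free energy with every vibration treated as harmonic stands at a barrier of 31.9 kcal/mol at ωB97M-V/def2-TZVP//B3LYP-D3(BJ)/def2-SVP in the gas phase, in free energy (harmonic, 1 atm), above the separated molecules.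

The treatment of low modes after Grimme gives each vibration an entropy between that of a harmonic oscillator and that of a free rotor, the softer the vibration, the closer to the rotor, while zero-point energy and enthalpy stay harmonic. With that treatment, the step shows a barrier of 32.3 kcal/mol at ωB97M-V/def2-TZVP//B3LYP-D3(BJ)/def2-SVP in the gas phase, in free energy (low modes after Grimme, 1 atm), above the separated molecules. Switching the standard state to a concentration basis leaves a barrier of 30.0 kcal/mol at ωB97M-V/def2-TZVP//B3LYP-D3(BJ)/def2-SVP in the gas phase, in free energy (harmonic, 1 M), above the separated molecules for the harmonic treatment and a barrier of 30.4 kcal/mol at ωB97M-V/def2-TZVP//B3LYP-D3(BJ)/def2-SVP in the gas phase, in free energy (low modes after Grimme, 1 M), above the separated molecules for the low-mode one.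

Next, keep the geometries as they are and change the method. Level after level on the same structures (the saddle point and the minima on both sides, from B3LYP-D3(BJ)/def2-SVP), the barrier in electronic energy above the separated molecules in the gas phase reads 15.2 kcal/mol at B3LYP-D3(BJ)/def2-SVP, 19.3 kcal/mol at M06-2X/6-311+G(d,p), 17.3 kcal/mol at ωB97X-D/def2-SVP and 19.3 kcal/mol at ωB97M-V/def2-TZVP. Measured from the method that built the geometries, going from B3LYP-D3(BJ)/def2-SVP to M06-2X/6-311+G(d,p)//B3LYP-D3(BJ)/def2-SVP, in electronic energy in the gas phase, raises the barrier, counted from the separated molecules, by 4.1 kcal/mol. In the same way, going from B3LYP-D3(BJ)/def2-SVP to ωB97X-D/def2-SVP//B3LYP-D3(BJ)/def2-SVP, in electronic energy in the gas phase, raises the barrier, counted from the separated molecules, by 2.1 kcal/mol.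

Four solvent settings remain to be tried on this saddle point. At B3LYP-D3(BJ)/def2-SVP, in electronic energy, a conductor-like polarizable continuum model of acetonitrile in place of the gas phase raises the barrier, counted from the separated molecules, by 3.4 kcal/mol, and at B3LYP-D3(BJ)/def2-SVP, in electronic energy, the SMD (solvation model based on density) continuum model of acetonitrile in place of the gas phase raises the barrier, counted from the separated molecules, by 3.4 kcal/mol. Turning to the second solvent, at B3LYP-D3(BJ)/def2-SVP, in electronic energy, a conductor-like polarizable continuum model of toluene in place of the gas phase raises the barrier, counted from the separated molecules, by 1.9 kcal/mol, and at B3LYP-D3(BJ)/def2-SVP, in electronic energy, the SMD (solvation model based on density) continuum model of toluene in place of the gas phase raises the barrier, counted from the separated molecules, by 2.4 kcal/mol.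

That leaves the end of the step. The step shows a -37.3 kcal/mol reaction energy at B3LYP-D3(BJ)/def2-SVP in the gas phase, in electronic energy, between the minima at the two ends of the path. The calculation returns a -41.1 kcal/mol reaction energy at ωB97M-V/def2-TZVP//B3LYP-D3(BJ)/def2-SVP in the gas phase, in electronic energy, between the minima at the two ends of the path.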